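Bonds to make and break in `C[Si](C)(C)[C@H:2]1[C:7](=O)[CH:5]=[C:8]1c1ncco1>>C[Si](C)(C)/[CH:2]=[C:8](\c1ncco1)[CH:5]=[C:7]=O`: one to break, C7-C2, and none to make between atoms that start out apart. The step drawn here, read from left to right, is an electrocyclic ring opening of a cyclobutenone to a vinylketene.

Note to self: start with the left-hand structure. Its ring has four members, in the order C2, C7, C5, C8, and C8 is joined back to C2. C7 is the carbonyl carbon, joined to C2 and C5 inside the ring and to its oxygen outside it. C5 carries one hydrogen and has a double bond to C8. C8 carries no hydrogen. Its substituent is the oxazole, attached through the oxazole carbon that lies between that ring's oxygen and nitrogen. C2 is the saturated ring atom and the stereocentre as drawn, and it carries one hydrogen and the trimethylsilyl group.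

Now the changes, bond by bond. C7-C2 breaks, and the four-membered ring gives way to an open chain. C7-C5 rises to a double bond, so C7 ends up as the ketene carbon, with one double bond to C5 and one to its oxygen. C8-C2 rises to a double bond, so C2 is no longer a stereocentre and bears its hydrogen and the trimethylsilyl group at the end of an alkene. C5-C8 drops to a single bond, and C8 keeps the oxazole. No bond inside the oxazole or the trimethylsilyl group is on the list of changes.

On geometries from B3LYP-D3(BJ)/def2-SVP throughout: electronic energies in the gas phase, with barriers from the reactant at its lowest located minimum. At M06-2X/def2-TZVP this step's barrier is 27.2 kcal/mol, at ωB97M-V/def2-TZVP 27.9 kcal/mol: a move by +0.7 kcal/mol. For that change the class's median is +0.8 kcal/mol over 578 steps computed alike; eight of ten lie between +0.4 kcal/mol and +1.2 kcal/mol; this step lies inside that span. The barrier at M06-2X/def2-TZVP with the class's median added came within 0.4 kcal/mol of the barrier at ωB97M-V/def2-TZVP in eight of ten or more of these steps: allow for as much on a next step of the class. This step's own sum, 28.0 kcal/mol, misses its barrier at ωB97M-V/def2-TZVP by 0.1 kcal/mol: within the allowance.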